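Student: How much does the barrier of this ring closure depend on the level at which it is evaluated?

Tutor: Let us begin with the molecule itself, `C/[CH:5]=[CH:9]\[C:3](O)=[C:1](\C)N`. It is a chain of four reacting carbons, C1, C3, C9 and C5, drawn with two double bonds and a single bond between them. C1 carries an amino group and a methyl group. Its neighbour C3 carries a hydroxyl group. C9 bears only a hydrogen, and the chain end C5 bears a hydrogen and a methyl group. In the product `C[CH:5]1[CH:9]=[C:3](O)[C:1]1(C)N` the two chain ends are joined, so a ring closes. C1-C5 forms as the new bond. C3-C1 drops to a single bond, C3-C9 rises to a double bond, and C9-C5 drops to a single bond. At the saddle point the reacting atoms form a ring of four atoms. In the product, C1 holds four substituents that are carbon or nitrogen, and the hydroxyl group stays on a carbon of the double bond.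

The saddle point and the minima on both sides were optimised at B3LYP-D3(BJ)/def2-SVP; each other level is a single point on those geometries. Three things are open. How high is the barrier at the geometry's own level? What do the other two levels give for it? And what does each give for the reaction energy?

Before any energy, the convention: energies are given in electronic energy at B3LYP-D3(BJ)/def2-SVP in the gas phase, unless something else is named, and a barrier is counted from the minimum at the reactant end of the path.

For the climb from the open chain to the saddle point, the calculation gives this: with the saddle point and the minima on both sides kept as optimised at B3LYP-D3(BJ)/def2-SVP, the barrier in electronic energy above the minimum at the reactant end of the path in the gas phase comes to 48.9 kcal/mol at B3LYP/def2-SVP, 52.1 kcal/mol at M06-2X/def2-TZVP and 48.0 kcal/mol at B3LYP-D3(BJ)/def2-SVP.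

Now the energy of the closed ring against the open chain. At the geometry's own level the calculation gives a reaction energy of 10.6 kcal/mol in electronic energy between the minima at the two ends of the path at B3LYP-D3(BJ)/def2-SVP in the gas phase. Leaving the functional and basis set and taking away the correction term, it gives a reaction energy of 10.8 kcal/mol in electronic energy between the minima at the two ends of the path at B3LYP/def2-SVP//B3LYP-D3(BJ)/def2-SVP in the gas phase. With the other functional and the other basis set it gives a reaction energy of 9.0 kcal/mol in electronic energy between the minima at the two ends of the path at M06-2X/def2-TZVP//B3LYP-D3(BJ)/def2-SVP in the gas phase.

That leaves your question proper, the shifts of the barrier against the geometry's own level, in the same order of levels. According to the calculation, going from B3LYP-D3(BJ)/def2-SVP to B3LYP/def2-SVP//B3LYP-D3(BJ)/def2-SVP, in electronic energy in the gas phase, moves the barrier, counted from the minimum at the reactant end of the path, by 0.9 kcal/mol, which counts as about the same. For the second change of level, going from B3LYP-D3(BJ)/def2-SVP to M06-2X/def2-TZVP//B3LYP-D3(BJ)/def2-SVP, in electronic energy in the gas phase, raises the barrier, counted from the minimum at the reactant end of the path, by 4.1 kcal/mol.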